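The forecaster could see the structures, the bonds that change, the level and the medium, and it could see no number from the calculation. The reaction as drawn is `C1CO[B:6]([CH2:3][C:9]#[CH:5])O1.[CH2:7]=[O:4]>>C1CO[B:6]([O:4][CH2:7][CH:5]=[C:9]=[CH2:3])O1`.

As drawn, from left to right, this step is a propargylboration of an aldehyde, in which the far end of the triple bond takes the carbonyl carbon over a ring of six.

Partner A is `[CH:5]#[C:9][CH2:3][B:6]1OCCO1`, which bears C3, C5, B6 and C9, and partner B is `[CH2:7]=[O:4]`, which bears O4 and C7.

What does the drawing settle? In partner A, C3 carries the boron B6 and is joined to C9, and C9 is triple-bonded to the end carbon C5. B6 also sits in a ring of five atoms with two oxygens. In the product, B6 is bonded to O4, O4 to C7 by what is now a single bond, and C7 to C5, while C5, C9 and C3 form a chain of two double bonds. So C5-C7 forms, B6-O4 forms and C3-B6 breaks. The ring of the transition state holds six atoms: B6, C3, C9, C5, C7 and O4.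

How high should the barrier be? The forecaster reasoned that the two ring oxygens would already donate into the empty orbital on boron. It argued that this would make boron a weaker Lewis acid and hold back coordination of the carbonyl. It expected formaldehyde to keep the barrier down as a very electrophilic partner. It judged an alkyne end to be a poorer nucleophile than an alkene end, and it expected a barrier above that of the matching allyl transfer.

What should the transition state look like? The forecaster expected the new carbon-carbon bond to be still long at that point. It reasoned that the nucleophilic carbon would approach before the boron-carbon bond had weakened much. It expected the breaking bond to be stretched only a little from a normal single bond. It concluded that the transition state would be early, with the new bonds far from complete.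

Is there a single saddle point to ask about? The path has a single stage, and the saddle point carries a single imaginary frequency of 237i cm-1. Along that motion, C5-C7 makes up 86% of the stretching of the three forming and breaking bonds in the imaginary mode.

How long is the new carbon-carbon bond? The optimised structure has C5-C7 at 2.28 Å at the transition state. The forecast of 2.25 Å for C5-C7 was 0.03 Å too short, which counts as a hit. For comparison, the finished bond stands at C5-C7 at 1.51 Å at the product end of the path.

And the bond that breaks? It sets out from C3-B6 at 1.58 Å at the reactant end of the path. The saddle point then has C3-B6 at 1.72 Å at the transition state; the forecast of 1.78 Å for C3-B6 was 0.06 Å too long, which counts as a hit.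

What of the boron-oxygen contact? The calculation has B6-O4 at 1.57 Å, and then B6-O4 at 1.35 Å at the product end of the path.

How far has each bond come? The bond orders are of Wiberg's kind, in the IAO basis and the charges are IAO charges, at B3LYP-D3(BJ)/def2-SVP. The saddle point shows a bond order of 0.26 for C5-C7 at the transition state, a bond order of 0.66 for B6-O4 and a bond order of 0.70 for C3-B6. Measured against the whole change, C5-C7 stands at 26% of its change in bond order, B6-O4 stands at 57% of its change in bond order and C3-B6 stands at 25% of its change in bond order. Along the path C3-B6 lags behind B6-O4. The three forming and breaking bonds have made 36% of their change in bond order on average at the transition state. The blind forecast that the transition state would be early holds: the transition state is early.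

Which way has charge moved at that point? Partner A has taken up 0.12 e of charge at the transition state, and partner B has given up 0.12 e of charge at the transition state.

Which pair of frontier orbitals stands closer? The gap from the HOMO of partner B to the LUMO of partner A at B3LYP-D3(BJ)/def2-SVP, 8.3 eV, is larger than the gap from the HOMO of partner A to the LUMO of partner B at B3LYP-D3(BJ)/def2-SVP, 5.7 eV.

Now the energies. What follows is electronic energy at ωB97M-V/def2-TZVP on geometries from B3LYP-D3(BJ)/def2-SVP in the gas phase wherever nothing else is named, with each barrier counted from the separated molecules.

What does reshaping the partners cost? The electronic distortion energy of partner A at B3LYP-D3(BJ)/def2-SVP in the gas phase, 34.1 kcal/mol, is larger than that of partner B, 6.3 kcal/mol. Against that stands an electronic interaction energy of -41.6 kcal/mol between the two distorted partners at the transition state at B3LYP-D3(BJ)/def2-SVP in the gas phase.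

What does the whole step release? The calculation arrives at a -46.8 kcal/mol reaction energy in electronic energy between the separate, relaxed molecules of the two sides at ωB97M-V/def2-TZVP//B3LYP-D3(BJ)/def2-SVP in the gas phase.

How high is the climb? The barrier in electronic energy above the separated molecules in the gas phase, always with the saddle point and the minima on both sides as optimised at B3LYP-D3(BJ)/def2-SVP, comes to 4.7 kcal/mol at B3LYP/6-31G(d), 2.3 kcal/mol at ωB97X-D/def2-SVP and 3.1 kcal/mol at ωB97M-V/def2-TZVP. The blind forecast of 16.0 kcal/mol for the barrier in electronic energy above the separated molecules at ωB97M-V/def2-TZVP//B3LYP-D3(BJ)/def2-SVP in the gas phase was 12.9 kcal/mol too high.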